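Which bonds change in this step, and how far apart do its barriers lie in two kinds of calculation?

Let's start with the groups at the atoms that react. In the pyrone `O=c1o[cH:4][cH:1][cH:5][cH:7]1`, C4 carries the ring oxygen and C7 carries the carbonyl carbon, and each of these two ring carbons bears one hydrogen. In the alkene `c1cc([CH:6]=[CH2:2])ccn1`, C6 carries one hydrogen and a pyridine ring, attached through the ring carbon opposite the nitrogen, and C2 is an unsubstituted methylene end.

Written out, the reaction is `O=c1o[cH:4][cH:1][cH:5][cH:7]1.c1cc([CH:6]=[CH2:2])ccn1>>O=C1O[C@H:4]2[CH:1]=[CH:5][C@@H:7]1[C@H:6](c1ccncc1)[CH2:2]2`. As drawn, from left to right, this step is a Diels-Alder reaction of a 2-pyrone with an alkene.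

The diene part of the pyrone runs C4, C1, C5, C7, with double bonds drawn at C1-C4 and C7-C5. The double bond of the alkene is C6-C2. Two bonds form: C7-C6 joins the carbon beside the carbonyl group to the carbon with the pyridine ring, and C4-C2 joins the carbon beside the ring oxygen to the methylene end. C1-C4, C7-C5 and C6-C2 each drop to a single bond, and C5-C1 rises to a double bond.

In the product `O=C1O[C@H:4]2[CH:1]=[CH:5][C@@H:7]1[C@H:6](c1ccncc1)[CH2:2]2`, a new six-membered carbon ring runs through C4, C1, C5, C7, C6 and C2, and the ring oxygen and the carbonyl carbon now bridge C4 and C7. Each of C4, C7 and C6 is a saturated carbon with one hydrogen, C6 bears the pyridine ring, and C2 is a ring methylene.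

Geometries from B3LYP-D3(BJ)/def2-SVP; on them electronic energies in the gas phase, barriers from the separated molecules. This step's barrier is 13.6 kcal/mol at B3LYP-D3(BJ)/def2-SVP and 17.1 kcal/mol at B3LYP-D3(BJ)/def2-TZVP: it moves by +3.5 kcal/mol. Eight of ten of the 180 steps of its class computed alike show a move between +4.0 kcal/mol and +6.1 kcal/mol, with a median of +4.8 kcal/mol: this step lies under the lower end of that span. The barrier at B3LYP-D3(BJ)/def2-TZVP of a next step computed alike is estimated by its barrier at B3LYP-D3(BJ)/def2-SVP with the class's median added, give or take 1.3 kcal/mol: of the steps counted, eight of ten or more bear that out. If nothing is added, this step's barrier at B3LYP-D3(BJ)/def2-SVP is 3.5 kcal/mol off the one at B3LYP-D3(BJ)/def2-TZVP; the sum with the median, 18.4 kcal/mol, is 1.3 kcal/mol off, within the allowance; the allowance is the greater distance from the median to an end of the span, so a step past the end nearer the median may still lie within it. The 180 steps counted include this step.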